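Which bonds change in the step `C/[C:9](=[CH:7]/[C:2](C(F)(F)F)=[O:5])[O:4][C:6](=O)c1ccncc1>>C[C:9](/[CH:7]=[C:2](/C(F)(F)F)[O:5][C:6](=O)c1ccncc1)=[O:4]`, and what barrier does the calculation give for it? C9 bears a methyl group and C2 a trifluoromethyl group, and between them stands C7, a carbon with one hydrogen. C9 is double-bonded to C7 and single-bonded to O4; C2 is single-bonded to C7 and double-bonded to O5. O4 carries the acyl carbon C6, which has its own carbonyl oxygen and a pyridine ring, bound through the ring carbon opposite the nitrogen. As drawn, from left to right, this step is a 1,5-shift of an acyl group between the two oxygens of an enol ester of a 1,3-dicarbonyl compound. O4 and O5 stand at the two ends of a chain of three carbons, C9, C7 and C2. On the left of the arrow O4 is the ester oxygen of the enol, and O5 is a carbonyl oxygen that carries no acyl group. Neither structure has a formal charge. The acyl unit of C6, its carbonyl oxygen and the pyridine ring stays intact, and C6 changes its partner. O5-C6 forms and O4-C6 breaks. The four bonds of the chain between the two oxygens change order. O5-C2 drops to a single bond. C2-C7 rises to a double bond. C7-C9 drops to a single bond. C9-O4 rises to a double bond. New in the product are the ketone carbonyl at C9, which keeps its methyl group, and the ester link at O5 on C2, which now bears the trifluoromethyl group, the double bond to C7 and the acyloxy group. Gas phase, electronic energies, barriers from the reactant at its lowest located minimum; the geometries come from B3LYP-D3(BJ)/def2-SVP. The barrier of this step: 15.5 kcal/mol at B3LYP-D3(BJ)/def2-SVP; 15.5 kcal/mol at B3LYP-D3(BJ)/def2-TZVP; the move, 0.0 kcal/mol. Of its class 160 steps are computed alike: for them that move has a median of -0.1 kcal/mol, and eight of ten lie between -0.5 kcal/mol and +0.7 kcal/mol: this step lies inside that span. Between B3LYP-D3(BJ)/def2-SVP and B3LYP-D3(BJ)/def2-TZVP the class's median move is small, -0.1 kcal/mol: on a next step of this class computed alike it is the allowance that counts: 0.8 kcal/mol around the barrier at B3LYP-D3(BJ)/def2-SVP with the median added, as in eight of ten or more of these steps. Held against this step: the sum, 15.4 kcal/mol, lies 0.1 kcal/mol from the barrier at B3LYP-D3(BJ)/def2-TZVP, 15.5 kcal/mol: inside the allowance.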